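`COC(=O)Oc1cccc[c:9]1[O:5]/[C:7](C)=[N:2]/C`

On the left, the ring carbon C9 carries O5, and O5 leads on to C7. C7 bears a methyl group and is drawn double to N2, which carries a methyl group of its own. The ring carbon next to C9 holds the carbonate ester group through an oxygen. The reaction as drawn is `COC(=O)Oc1cccc[c:9]1[O:5]/[C:7](C)=[N:2]/C>>COC(=O)Oc1cccc[c:9]1[N:2](C)[C:7](C)=[O:5]`.

Which bonds change? C9-N2 forms and C9-O5 breaks, so the aryl ring moves from O5 to N2. O5-C7 rises to a double bond and C7-N2 drops to a single bond.

The step drawn here, read from left to right, is a Chapman rearrangement.

What should the shift cost, going by the structures alone? The forecaster pictured a concerted shift through a tight ring of N2, C7, O5 and C9. It reasoned that this ring would give N2 a poor line of approach to C9. The forecaster argued that the aromatic ring would need to accept electron density at C9. It judged that the carbonate group and the two methyl groups would change the cost only a little.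

And what should the step release? The forecaster reasoned that the amide on the right would be better stabilised than the imidate on the left. It assumed that the aryl carbon-nitrogen bond formed would be comparable in strength to the aryl carbon-oxygen bond lost. The step should therefore run clearly downhill.

How high is the saddle point? Barriers are counted from the reactant at its lowest located minimum; unless something else is named they are given in electronic energy, in the gas phase, at ωB97M-V/def2-TZVP//B3LYP-D3(BJ)/def2-SVP. The calculation arrives at a barrier in electronic energy above the reactant at its lowest located minimum at ωB97M-V/def2-TZVP//B3LYP-D3(BJ)/def2-SVP in the gas phase that comes to 40.1 kcal/mol. The blind forecast of 39.0 kcal/mol for the barrier in electronic energy above the reactant at its lowest located minimum at ωB97M-V/def2-TZVP//B3LYP-D3(BJ)/def2-SVP in the gas phase was 1.1 kcal/mol too low, which counts as a hit.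

What becomes of that number in other kinds of energy? Adding the zero-point term leads to a barrier in electronic energy with zero-point energy above the reactant at its lowest located minimum at ωB97M-V/def2-TZVP//B3LYP-D3(BJ)/def2-SVP in the gas phase that comes to 38.7 kcal/mol. Enthalpy comes next, with a barrier in enthalpy above the reactant at its lowest located minimum at ωB97M-V/def2-TZVP//B3LYP-D3(BJ)/def2-SVP in the gas phase that comes to 38.6 kcal/mol.

The free energy of activation is the difference in free energy between the saddle point and the reactant, the quantity that enters a rate. The harmonic treatment yields a barrier in free energy (harmonic, 1 atm) above the reactant at its lowest located minimum at ωB97M-V/def2-TZVP//B3LYP-D3(BJ)/def2-SVP in the gas phase that comes to 39.4 kcal/mol. With the low modes treated apart, the step shows a barrier in free energy (low modes after Grimme, 1 atm) above the reactant at its lowest located minimum at ωB97M-V/def2-TZVP//B3LYP-D3(BJ)/def2-SVP in the gas phase that comes to 39.0 kcal/mol. Moving the standard state, the harmonic treatment stands at a barrier in free energy (harmonic, 1 M) above the reactant at its lowest located minimum at ωB97M-V/def2-TZVP//B3LYP-D3(BJ)/def2-SVP in the gas phase that comes to 39.4 kcal/mol. The low-mode treatment then stands at a barrier in free energy (low modes after Grimme, 1 M) above the reactant at its lowest located minimum at ωB97M-V/def2-TZVP//B3LYP-D3(BJ)/def2-SVP in the gas phase that comes to 39.0 kcal/mol.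

What do other levels make of the same geometries? With the saddle point and the minima on both sides kept as optimised at B3LYP-D3(BJ)/def2-SVP, the barrier in electronic energy above the reactant at its lowest located minimum in the gas phase comes to 39.7 kcal/mol at B3LYP-D3(BJ)/def2-SVP, 38.7 kcal/mol at B3LYP/6-31G(d), 43.3 kcal/mol at M06-2X/def2-TZVP, 39.6 kcal/mol at ωB97X-D/6-311+G(d,p) and 40.1 kcal/mol at ωB97M-V/def2-TZVP. Taken one at a time, going from B3LYP-D3(BJ)/def2-SVP to M06-2X/def2-TZVP//B3LYP-D3(BJ)/def2-SVP, in electronic energy in the gas phase, raises the barrier, counted from the reactant at its lowest located minimum, by 3.6 kcal/mol. One further comparison remains: going from B3LYP-D3(BJ)/def2-SVP to ωB97X-D/6-311+G(d,p)//B3LYP-D3(BJ)/def2-SVP, in electronic energy in the gas phase, moves the barrier, counted from the reactant at its lowest located minimum, by 0.1 kcal/mol, which counts as about the same.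

Where does the step lead? The path ends with a reaction energy in electronic energy between the minima at the two ends of the path at ωB97M-V/def2-TZVP//B3LYP-D3(BJ)/def2-SVP in the gas phase that comes to -17.7 kcal/mol. Its companion figure is a reaction energy in electronic energy between the minima at the two ends of the path at B3LYP-D3(BJ)/def2-SVP in the gas phase that comes to -18.4 kcal/mol. The two sides, taken apart, give a reaction energy in electronic energy between the separate, relaxed molecules of the two sides at ωB97M-V/def2-TZVP//B3LYP-D3(BJ)/def2-SVP in the gas phase that comes to -21.0 kcal/mol. The blind forecast of -17.0 kcal/mol for the reaction energy in electronic energy between the separate, relaxed molecules of the two sides at ωB97M-V/def2-TZVP//B3LYP-D3(BJ)/def2-SVP in the gas phase was 4.0 kcal/mol too high.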